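As drawn, `[H]/N=[C:2](\N)[CH2:9][CH2:11][C:7](C)=O>>[CH2:11]=[CH2:9].[H]/N=[C:2](\N)[C:7](C)=O` is the first reaction and `[H]/N=[CH:6]/[CH:10](C)[C:1](N)=O>>C[CH:10]=[C:6]=N.N[CH:1]=O` is the second reaction. Both are read here from the structures: which atoms are joined, which groups they carry, and which connections are different at the end.

The first reaction starts from an open chain with a functional group at each end. At one end stands C2, the carbon of an amidine: it carries a doubly bonded imino nitrogen and a singly bonded amino group. At the other end stands C7, a ketone carbon with a methyl group and the carbonyl oxygen. Between them lie two methylene carbons, C9 on the amidine side and C11 on the ketone side, and the four carbons run in the sequence C2, C9, C11, C7. Hydrogen in this reactant sits on the two nitrogens, on C9 and C11, and on the methyl group, and none of the bonds to those hydrogens changes.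

Two bonds break: C9-C2 and C11-C7. Those are the two bonds that tie the methylene pair to the functional groups. One bond forms, C2-C7, and it joins the amidine carbon directly to the ketone carbon. C9-C11 rises to a double bond. The reacting atoms C2, C9, C11 and C7 form a ring of four atoms at the transition state. What stands at the end and was absent at the start is ethene, built from C9 and C11, and a chain in which the amidine and ketone groups are bonded to each other with no methylene carbon between them. The imino group, the amino group, the methyl group and the carbonyl oxygen keep their connections.

The level is ωB97M-V/def2-TZVP on geometries from B3LYP-D3(BJ)/def2-SVP in the gas phase throughout; each barrier is counted from the minimum at the reactant end of the path. A frequency calculation at B3LYP-D3(BJ)/def2-SVP gives the zero-point and thermal terms; the temperature is 298.15 K. The first reaction's barrier in kcal/mol: electronic energy 92.8; with zero-point energy 90.2; enthalpy 89.9; free energy (harmonic, 1 atm) 91.9; free energy (low modes after Grimme, 1 M) 91.1.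

The second reaction starts from an imine and a primary amide linked in one chain. C6 is the imine carbon: it is doubly bonded to a nitrogen that bears a hydrogen, and it carries the hydrogen H6. Its neighbour C10 bears a methyl group and one hydrogen of its own, and C10 is bonded to C1, the amide carbon with its carbonyl oxygen and amino group. Hydrogen in this reactant sits on the two nitrogens, on C6, on C10 and on the methyl group.

C6-H6 breaks and C10-C1 breaks, and C1-H6 forms: H6 passes from the imine carbon to the amide carbon. C10-C6 rises to a double bond. The reacting atoms C1, H6, C6 and C10 form a ring of four atoms at the transition state. At the end C6 has two double bonds, one to C10 and one to its nitrogen, the arrangement of a ketenimine, with the methyl group still on C10. The amide carbon, now holding H6 in place of C10, has become formamide.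

From electronic energy to free energy, the second reaction's barrier in kcal/mol reads 94.6 (electronic energy), 90.1 (zero-point energy added), 90.1 (enthalpy), 90.7 (free energy, harmonic, 1 atm), 90.3 (free energy, low modes after Grimme, 1 M). A move of the standard state from 1 atm to 1 M changes neither free-energy barrier: one species goes in and one saddle point comes out in each reaction. Apart from the standard state, the last step moves the first reaction's barrier by -0.8 and the second's by -0.4 kcal/mol: the low modes' treatment after Grimme.

Both reactants carry a carbonyl group and a carbon doubly bonded to a nitrogen with a hydrogen on it. In both drawings a bond between two carbons ends as a double bond, and in both the carbonyl carbon ends with a new partner. The groups themselves are different: an amidine and a ketone in the first reaction, an imine and an amide in the second reaction. The bonds that change in the first reaction all run between carbons. In the second reaction the ring at the transition state holds a hydrogen, H6, beside three carbons. Across the two drawings, in the second reaction a hydrogen is among the atoms whose bonds form or break, in the first reaction none is; both start from one molecule and end as more than one; the two are paired because their electronic barriers lie within 5.0 kcal/mol, their heavy atoms within three, they share no molecule and are not of one class. The second reaction's barrier is the higher by 1.8 kcal/mol in electronic energy; in free energy (low modes after Grimme, 1 M) no more than 1.0 kcal/mol lies between the two. Zero-point energy changes the first reaction's barrier less the second's by +1.9, the step to enthalpy by -0.3, the step to free energy by +1.4 and the last step by -0.4 kcal/mol: +2.6 kcal/mol in all, from -1.8 kcal/mol in electronic energy to +0.8 kcal/mol in free energy (low modes after Grimme, 1 M); a plus raises the first reaction's barrier against the second's. The largest of the four parts is that of zero-point energy; among pairs of this kind (a hydrogen at the changing bonds in one reaction alone; both from one molecule to more than one) chosen as this one is, computed alike, in which one step leads at all, it is that step in 81 of every 100. With zero-point energy the second reaction's barrier changes by -4.5 and the first reaction's by -2.6 kcal/mol: the lower step is the second reaction's.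

In the drawing of the second reaction, C6-H6 is the bond from the imine carbon to its hydrogen, at the imine end of the chain. The drawings show ten bonds to hydrogen at the start of the first reaction and eight at the start of the second. The first reaction has ten modes above 2,500 cm-1 in the reactant and ten at the saddle point; the second has eight and seven; in both the first count equals the number of bonds to hydrogen atoms; the second reaction has one such mode fewer at its saddle point and one bond to hydrogen that breaks, C6-H6; the first reaction has none fewer and none that breaks. Of the two zero-point steps the modes above 2,500 cm-1 give +0.5 in the first reaction and -4.5 kcal/mol in the second, the lower in the second reaction; all other modes together give -3.1 in the first and 0.0 kcal/mol in the second. In this pair, as in 82 of 100 of its kind, the lower zero-point step is that of the reaction with a hydrogen among the atoms whose bonds form or break; here every pair of the kind is counted, whichever step leads, and only the two zero-point steps are compared. The modes above 2,500 cm-1 are the stretches of the bonds to hydrogen; in the second reaction the hydrogen whose bond breaks has no such stretch at the saddle point, and that stretch's zero-point energy comes off the barrier; of the gap of 5.0 kcal/mol that the modes above 2,500 cm-1 put between the two zero-point steps, all other modes together close 3.1 kcal/mol again.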